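`O=C1CCC[CH:7]=[C:8]1Cl.FC(F)(F)[C:10](=[O:9])[O:5][OH:6]`

Look at the ring first, class: it has six atoms, with a ketone in it and a double bond next to the ketone. C8 carries a chlorine and is bonded to the ketone carbon; C7, its partner in the double bond, carries one hydrogen and a ring methylene. On the other molecule, C10 carries a trifluoromethyl group, the doubly bonded O9 and O5, and O5 is bonded to O6, which holds H6.

Here is the step as drawn: `O=C1CCC[CH:7]=[C:8]1Cl.FC(F)(F)[C:10](=[O:9])[O:5][OH:6]>>O=C1CCC[C@@H:7]2[C@@:8]1(Cl)[O:6]2.FC(F)(F)[C:10]([OH:9])=[O:5]`.

The step drawn here, read from left to right, is an epoxidation of an alkene by a peracid (the Prilezhaev reaction).

You can read the changes off the drawing: C7-O6, C8-O6 and H6-O9 form, while O6-H6 and O6-O5 break. So O6 ends up on both ring carbons, and H6 ends up on O9.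

What would you expect from the structures alone? The forecaster reasoned that all these changes would pass through one transition state, with no intermediate. It reasoned that the chlorine and the ketone should make the electrons of the double bond less available, and that this should raise the barrier. The forecaster expected the trifluoromethyl group to make O6 strongly electrophilic and to pull the barrier back down. The forecaster guessed a figure for the barrier from the balance of the two. The forecaster expected C8 to engage O6 first, so that C8-O6 would change before O6-O5. It reasoned that a deactivated double bond should keep the transition state from being early, and that it would stand near the middle of the path.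

Now to the calculation. The setting, unless another is named: electronic energy, B3LYP-D3(BJ)/def2-SVP, the gas phase, with a barrier measured from the complex of the two partners. The bond orders are of Wiberg's kind, in the IAO basis and the charges are IAO charges.

Look at O6 and its neighbours: once 4% of the stretch of the path in which the bonds change lies behind, the electronic energy at B3LYP-D3(BJ)/def2-SVP in the gas phase has come to 11.6 kcal/mol above the complex of the two partners; C7-O6 measures 2.30 Å (bond order 0.07), C8-O6 measures 2.53 Å (0.05), H6-O9 measures 1.79 Å (0.08), O6-H6 measures 0.99 Å (0.76), O6-O5 measures 1.51 Å (0.88).

Where does the transition state lie? The transition state is reached at 32% of the stretch of the path in which the bonds change. The blind forecast that the transition state would be central does not hold: judged by how far the bond changes have come at the transition state, 25% on average (under 40% early, over 60% late), the transition state is early; the per cent of the stretch says where it lies on the way, which is another measure.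

How high is the pass? The calculation gives a 28.5 kcal/mol barrier in electronic energy above the complex of the two partners at ωB97M-V/def2-TZVP//B3LYP-D3(BJ)/def2-SVP in the gas phase. The climb along this path comes out as a 19.0 kcal/mol barrier in electronic energy above the complex of the two partners at B3LYP-D3(BJ)/def2-SVP in the gas phase. The blind forecast of 20.0 kcal/mol for the barrier in electronic energy above the complex of the two partners at B3LYP-D3(BJ)/def2-SVP in the gas phase turned out 1.0 kcal/mol too high, which counts as a hit.

How many stages are there? The blind forecast that the path would run in one stage holds: the path runs in one stage.

Which moves first, C8-O6 or O6-O5? The forecast that C8-O6 would change before O6-O5 along the path does not hold: along the path O6-O5 changes before C8-O6. In numbers, O6-O5 is half changed at 34% of the stretch of the path in which the bonds change, and C8-O6 is half changed at 73% of that stretch.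

What about the two carbons? Along the path C7-O6 changes before C8-O6.

And what of H6? Along the path H6-O9 and O6-H6 change together. Set against the peroxide bond, along the path O6-H6 lags behind O6-O5.

Return to H6, O9 and the two ring carbons once more: once 99% of the stretch of the path in which the bonds change lies behind, the electronic energy at B3LYP-D3(BJ)/def2-SVP in the gas phase has come to 25.7 kcal/mol below the complex of the two partners; C7-O6 measures 1.42 Å (bond order 0.92), C8-O6 measures 1.73 Å (0.72), H6-O9 measures 1.01 Å (0.69), O6-H6 measures 1.62 Å (0.15), O6-O5 measures 2.37 Å (0.02).

From the point at 99% of that stretch the energy has 27.2 kcal/mol yet to fall to the minimum at the product end of the path.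

The step has a reaction energy of -52.9 kcal/mol in electronic energy between the minima at the two ends of the path at B3LYP-D3(BJ)/def2-SVP in the gas phase.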